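On seeing `N[C:4](N)=[CH2:7].C=[C:6](C)[NH2:3]>>C=[C:6](C)[C:4](N)(N)[CH2:7][NH2:3]` the forecaster thought of a four-centre addition of a single bond across a double bond. Partner A is `C=[C:6](C)[NH2:3]`, which bears N3 and C6, and partner B is `[CH2:7]=[C:4](N)N`, which bears C4 and C7. As drawn, C6-N3 breaks, C6-C4 and N3-C7 form, and C4-C7 drops to a single bond, while the methylene double bond on C6 stays in place.

What would such a step cost? The forecaster reasoned that a four-centre addition of this kind would be orbitally disfavoured as a single event and would have to lean on charge separation. The forecaster argued that the charge separation needed would run the wrong way. N3 would carry the electron pair of the breaking bond, and C6 would be its positive end. The forecaster assumed that the two amino groups would push density onto C7 and leave C4 poor in electrons. Joining C6 to C4 and N3 to C7 would then pair nucleophile with nucleophile and electrophile with electrophile. The forecaster concluded that both features would make the step costly.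

What would the saddle point look like? The forecaster pictured a symmetric-looking arrangement of the four atoms, with both bond changes forced to happen together. The transition state should sit midway between the two ends of the path. The forming C6-C4 should be longer than the breaking C6-N3, and both should be well stretched.

How long are these bonds in the calculation? The optimised structure has C6-C4 at 1.79 Å at the transition state, beside C6-C4 at 1.54 Å at the product end of the path. The blind forecast of 2.15 Å for C6-C4 at the transition state came out 0.36 Å too long. For the breaking bond the calculation has C6-N3 at 1.39 Å at the reactant end of the path and C6-N3 at 1.50 Å at the transition state. The forecast of 2.05 Å for C6-N3 came out 0.55 Å too long. The other new bond stands at N3-C7 at 1.94 Å, beside N3-C7 at 1.45 Å at the product end of the path.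

How high is the climb to this geometry? Energies are given in electronic energy at M06-2X/def2-TZVP//B3LYP-D3(BJ)/def2-SVP in the gas phase, unless something else is named, and a barrier is counted from the separated molecules. Reaching the geometry takes an electronic distortion energy of partner A of 38.3 kcal/mol at B3LYP-D3(BJ)/def2-SVP in the gas phase and an electronic distortion energy of partner B of 35.9 kcal/mol at B3LYP-D3(BJ)/def2-SVP in the gas phase. Against these stands an electronic interaction energy of -5.2 kcal/mol between the two distorted partners at the transition state at B3LYP-D3(BJ)/def2-SVP in the gas phase. The 38.3 kcal/mol of electronic energy to distort partner A, the 35.9 kcal/mol of electronic energy to distort partner B and the electronic interaction energy of -5.2 kcal/mol between them add up to the barrier of 69.0 kcal/mol in electronic energy above the separated molecules at B3LYP-D3(BJ)/def2-SVP in the gas phase. For the step as a whole the calculation then has a barrier in electronic energy above the separated molecules at M06-2X/def2-TZVP//B3LYP-D3(BJ)/def2-SVP in the gas phase that comes to 74.2 kcal/mol. The blind forecast of 58.0 kcal/mol for the barrier in electronic energy above the separated molecules at M06-2X/def2-TZVP//B3LYP-D3(BJ)/def2-SVP in the gas phase came out 16.2 kcal/mol too low.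

Which frontier orbitals lie closer in energy? The gap from the HOMO of partner A to the LUMO of partner B at B3LYP-D3(BJ)/def2-SVP, 6.8 eV, is larger than the gap from the HOMO of partner B to the LUMO of partner A at B3LYP-D3(BJ)/def2-SVP, 6.2 eV.

Two measures remain for the saddle point: by bond order is meant the Wiberg bond order in the IAO basis, by charge the IAO charge, at B3LYP-D3(BJ)/def2-SVP. Which way does charge move between the molecules? Partner B has given up 0.06 e of charge at the transition state, and partner A has taken up 0.06 e of charge at the transition state.

How far has each bond travelled? The computed structure shows a bond order of 0.63 for C6-C4 at the transition state, a bond order of 0.52 for N3-C7 and a bond order of 0.90 for C6-N3. Beside them stands a bond order of 1.12 for C4-C7. C6-C4 has covered 65% of the way to its product bond order, and N3-C7 has covered 50% of the way to its product bond order. C6-N3 has covered 23% of the way to its product bond order. Along the path C6-N3 lags behind C6-C4. The saddle point is thus less symmetric, and the bond changes less in step, than the forecaster pictured. The three forming and breaking bonds have made 46% of their change in bond order on average at the transition state. The blind forecast that the transition state would be central holds: the saddle point is central.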